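What can be read off the drawings before any calculation? The pentafluorophenyl member reacts as `C[S@@:9](=[O:7])[CH2:5][CH2:1]c1c(F)c(F)c(F)c(F)c1F>>C[S:9][OH:7].Fc1c(F)c(F)c([CH:1]=[CH2:5])c(F)c1F`, the formyl member as `C[S@@:9](=[O:7])[CH2:5][CH2:1]C=O>>C[S:9][OH:7].O=C[CH:1]=[CH2:5]`. In each, S9 carries a methyl group and O7, and S9 is bonded to C5. C5 is bonded to C1, and C1 carries H1. H1-O7 forms, while H1-C1 breaks and C5-S9 breaks. C1-C5 rises to a double bond, and S9-O7 drops to a single bond. One thing differs: the group on C1, a pentafluorophenyl ring in one member and a formyl group in the other. That group sits directly on an atom that loses a bond, and one bond away from C5.

What can be said of the barrier from the structures alone? The forecaster reasoned that C1 would carry a share of negative charge at the transition state. The forecaster argued that a group on C1 taking up this charge and conjugating with the forming double bond would lower the barrier. The formyl group was expected to do both directly, with the charge passing onto its carbonyl oxygen. The forecaster thought that the pentafluorophenyl ring would do both less well than a carbonyl. The forecaster concluded that the formyl member would have the lower barrier. It expected the pentafluorophenyl member to come close behind.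

Now the barriers. Unless something else is named, an energy here is an electronic energy at ωB97M-V/def2-TZVP on geometries from B3LYP-D3(BJ)/def2-SVP in the gas phase and a barrier is counted from the reactant at its lowest located minimum. The blind forecast that the formyl member would have the lower barrier holds: the barrier in electronic energy above the reactant at its lowest located minimum at ωB97M-V/def2-TZVP//B3LYP-D3(BJ)/def2-SVP in the gas phase for the formyl member, 22.2 kcal/mol, is lower than that for the pentafluorophenyl member, 32.9 kcal/mol. In the calculation, the barrier in electronic energy above the reactant at its lowest located minimum at ωB97M-V/def2-TZVP//B3LYP-D3(BJ)/def2-SVP in the gas phase of the pentafluorophenyl member lies 10.7 kcal/mol above that of the formyl member. The blind forecast of 3.0 kcal/mol for the gap by which the formyl member would lie below the other, both barriers taken in electronic energy above the reactant at its lowest located minimum at ωB97M-V/def2-TZVP//B3LYP-D3(BJ)/def2-SVP in the gas phase, came out 7.7 kcal/mol too small.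

Two barriers are two numbers; what has to be known next is the geometry at each transition state. The group stands on C1. The bond to inspect there is H1-C1. How long is it in each member? H1-C1 at the transition state of the formyl member, 1.46 Å, is longer than that bond at the transition state of the pentafluorophenyl member, 1.37 Å. And where O7 takes up H1? H1-O7 at the transition state of the formyl member, 1.19 Å, is shorter than that bond at the transition state of the pentafluorophenyl member, 1.25 Å. What of C5-S9, the other bond that breaks? C5-S9 at the transition state of the formyl member, 2.08 Å, is shorter than that bond at the transition state of the pentafluorophenyl member, 2.26 Å.

Lengths alone leave open how far each bond has come. The bond orders are of Wiberg's kind, in the IAO basis, at B3LYP-D3(BJ)/def2-SVP. The mean share of their change in bond order that the three forming and breaking bonds have made at the transition state of the formyl member, 46%, and that at the transition state of the pentafluorophenyl member, 48%, are about the same. Which bonds stand furthest along within each member? H1-C1 and H1-O7 are about equally far along at the transition state of the formyl member. At the transition state of the formyl member, C5-S9 is less advanced than H1-C1. Turning to the other member, H1-C1 and H1-O7 are about equally far along at the transition state of the pentafluorophenyl member, and H1-C1 is further along than C5-S9 at the transition state of the pentafluorophenyl member. How evenly do the three bonds change? The synchronicity at the transition state of the pentafluorophenyl member, 0.89, is larger than that at the transition state of the formyl member, 0.74. And where on the path do the saddle points stand? The transition state is central in both members. Where do the two reactions end? The reaction energy in electronic energy between the separate, relaxed molecules of the two sides at ωB97M-V/def2-TZVP//B3LYP-D3(BJ)/def2-SVP in the gas phase for the pentafluorophenyl member, 18.7 kcal/mol, is higher than that for the formyl member, 17.4 kcal/mol.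

Does the H1-C1 distance go along with the barrier here? In this pair the lower barrier in electronic energy above the reactant at its lowest located minimum at ωB97M-V/def2-TZVP//B3LYP-D3(BJ)/def2-SVP in the gas phase goes with the longer H1-C1 distance at the transition state.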